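Which bonds change when this nitrile oxide meets this carbonyl group, and how far does the barrier depend on the kind of calculation behind it? Begin with the groups on the reacting atoms in the reaction as drawn: `C[C:9]#[N+:4][O-:1].CO[C@@H](C)[CH:5]=[O:8]>>CO[C@@H](C)[C@H:5]1[O:1][N:4]=[C:9](C)[O:8]1`. The step drawn here, read from left to right, is a 1,3-dipolar cycloaddition of a nitrile oxide to a carbonyl group.

Take the two molecules one at a time. In `C[C:9]#[N+:4][O-:1]` a methyl group sits on C9, and C9 is joined by a triple bond to N4. N4 bears a formal positive charge and carries O1, which bears a formal negative charge and has no further substituent. In `CO[C@@H](C)[CH:5]=[O:8]` the carbonyl carbon C5 bears a hydrogen and a double bond to O8. Its other neighbour is a stereocentre, a carbon holding a methoxy group, a methyl group and a hydrogen. O8 has no further substituent either.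

Now the changes. C9-O8 forms, joining the nitrile oxide carbon to the carbonyl oxygen. O1-C5 forms, joining the nitrile oxide oxygen to the carbonyl carbon. C9-N4 drops to a double bond, and O8-C5 drops to a single bond. At the saddle point the reacting atoms form a ring of five atoms. What is new in the product, `CO[C@@H](C)[C@H:5]1[O:1][N:4]=[C:9](C)[O:8]1`, is the ring through C5, O1, N4, C9 and O8, with the formal charges gone from N4 and O1. C5 now bears two ring oxygens, its hydrogen and the side chain with the methoxy group, and it is drawn as a new stereocentre. C9 bears its methyl group, O8 and the double bond to N4.

Gas phase, electronic energies, barriers from the separated molecules; the geometries come from B3LYP-D3(BJ)/def2-SVP. At B3LYP-D3(BJ)/def2-SVP this step's barrier is 8.1 kcal/mol, at B3LYP-D3(BJ)/def2-TZVP 10.3 kcal/mol: a move by +2.2 kcal/mol. For that change the class's median is +2.7 kcal/mol over 47 steps computed alike; eight of ten lie between +1.5 kcal/mol and +3.6 kcal/mol; this step lies inside that span. A next step of this class computed alike: its barrier at B3LYP-D3(BJ)/def2-SVP plus the class's median, give or take 1.2 kcal/mol, is what to expect at B3LYP-D3(BJ)/def2-TZVP: it held in eight of ten or more of these steps. On this step itself 8.1 kcal/mol with the median added gives 10.8 kcal/mol, 0.5 kcal/mol from the 10.3 kcal/mol at B3LYP-D3(BJ)/def2-TZVP: within that allowance; with nothing added the two barriers lie 2.2 kcal/mol apart; this step is one of the 47 steps counted.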